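Let us start with what stands on the board. The diene `[CH2:2]=[CH:6][C:5](=[CH2:4])C1CC1` carries a cyclopropyl group on C5, one of its two inner carbons; the ends C2 and C4 are plain methylene groups. The other molecule, `O=C/[CH:8]=[CH:3]/Cl`, has an aldehyde group on C8 and a chlorine on C3, on opposite sides of the double bond. C2-C8 forms and C4-C3 forms, and these close a ring of six carbons, `O=C[C@@H]1CC=C(C2CC2)C[C@H]1Cl`.

What would one say without a computer? The forecaster reasoned that two carbon-carbon single bonds are bought with two pi bonds, and that the ring closure should therefore release a good deal of energy. It expected the trans pair of aldehyde and chlorine in the product to trim that release somewhat. For the climb, the forecaster thought that the cyclopropyl group pushes electron density into the diene and that the aldehyde pulls it out of the alkene. The chlorine was expected to blunt that pull with its lone pairs and to get in the way at C3. The barrier should then resemble that of a plain enal with butadiene.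

Now we need a convention: energies are given in electronic energy at ωB97M-V/def2-TZVP//B3LYP-D3(BJ)/def2-SVP in the gas phase, unless something else is named, and a barrier is counted from the separated molecules. For the saddle point, a six-membered endo arrangement, the calculation gives a barrier of 15.9 kcal/mol in electronic energy above the separated molecules at ωB97M-V/def2-TZVP//B3LYP-D3(BJ)/def2-SVP in the gas phase. On the climb, the blind forecast of 19.5 kcal/mol for the barrier in electronic energy above the separated molecules at ωB97M-V/def2-TZVP//B3LYP-D3(BJ)/def2-SVP in the gas phase came out 3.6 kcal/mol too high. The blind forecast of -37.0 kcal/mol for the reaction energy in electronic energy between the separate, relaxed molecules of the two sides at ωB97M-V/def2-TZVP//B3LYP-D3(BJ)/def2-SVP in the gas phase came out 11.5 kcal/mol too high.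

Next we walk through the kinds of energy. The next kind on our list brings us to a barrier of 17.7 kcal/mol in electronic energy with zero-point energy above the separated molecules at ωB97M-V/def2-TZVP//B3LYP-D3(BJ)/def2-SVP in the gas phase. Thermal terms lead to a barrier of 16.9 kcal/mol in enthalpy above the separated molecules at ωB97M-V/def2-TZVP//B3LYP-D3(BJ)/def2-SVP in the gas phase. The free energy of activation is the free energy of the saddle point minus that of the starting molecules, thermal and entropic terms included. Here it comes out as a barrier of 31.1 kcal/mol in free energy (harmonic, 1 atm) above the separated molecules at ωB97M-V/def2-TZVP//B3LYP-D3(BJ)/def2-SVP in the gas phase. Treating the soft vibrations differently, we find a barrier of 31.7 kcal/mol in free energy (low modes after Grimme, 1 atm) above the separated molecules at ωB97M-V/def2-TZVP//B3LYP-D3(BJ)/def2-SVP in the gas phase. Changing the standard state leaves us with a barrier of 29.8 kcal/mol in free energy (low modes after Grimme, 1 M) above the separated molecules at ωB97M-V/def2-TZVP//B3LYP-D3(BJ)/def2-SVP in the gas phase.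

Then the level, on frozen geometries: with the saddle point and the minima on both sides kept as optimised at B3LYP-D3(BJ)/def2-SVP, the barrier in electronic energy above the separated molecules in the gas phase comes to 7.5 kcal/mol at B3LYP-D3(BJ)/def2-SVP, 7.4 kcal/mol at B3LYP-D3(BJ)/6-31G(d), 15.2 kcal/mol at M06-2X/def2-TZVP, 10.2 kcal/mol at PBE0-D3(BJ)/def2-TZVP and 15.9 kcal/mol at ωB97M-V/def2-TZVP. Against the geometry's own level, going from B3LYP-D3(BJ)/def2-SVP to M06-2X/def2-TZVP//B3LYP-D3(BJ)/def2-SVP, in electronic energy in the gas phase, raises the barrier, counted from the separated molecules, by 7.8 kcal/mol.

The medium comes at the end. Going from the gas phase to the SMD (solvation model based on density) continuum model of toluene at B3LYP-D3(BJ)/def2-SVP, in electronic energy, moves the barrier, counted from the separated molecules, by 0.5 kcal/mol, which counts as about the same. For the polar medium, going from the gas phase to the SMD (solvation model based on density) continuum model of acetonitrile at B3LYP-D3(BJ)/def2-SVP, in electronic energy, moves the barrier, counted from the separated molecules, by 0.5 kcal/mol, which counts as about the same.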